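Seeing the two molecules side by side, the forecaster thought of a group transfer through a ring. We draw them on the board: propene, `C[CH:2]=[CH2:6]`, and the triamine `N[CH:9]([NH2:3])[NH2:5]`. The products are `[H]/[N:5]=[CH:9]\N` and `C[CH2:2][CH2:6][NH2:3]`. Reading the drawings, H5-C2 forms and N3-C6 forms, while N5-H5 breaks and C9-N3 breaks. C9-N5 rises to a double bond, and C2-C6 drops to a single bond. The reacting atoms make a ring of six.

Now the reasoning toward the guesses. The forecaster pictured a cyclic transfer with no strongly polarised stage in it. It reasoned that the cost would be that of stretching two sigma bonds while the pi bonds are only partly rebuilt. The forecaster judged that such a transfer should be demanding, since a carbon-nitrogen bond and a strong bond from nitrogen to hydrogen both have to give. It expected some relief from a release of energy overall and from the methyl group on C2. The forecaster argued that heavy-atom motion and hydrogen transfer in one exothermic step should put the transition state in the middle. It expected H5 to sit roughly between N5 and C2, with the old bond stretched and the new one still long.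

We turn to the geometry at the saddle point. The calculation gives H5-C2 at 1.62 Å and N3-C6 at 1.58 Å and N5-H5 at 1.18 Å and C9-N3 at 1.62 Å at the transition state. For anything beyond lengths we need a convention: by bond order is meant the Wiberg bond order in the IAO basis, by charge the IAO charge, at B3LYP-D3(BJ)/def2-SVP on the data set's geometries. On the two forming bonds, the bond order of N3-C6 at the transition state, 0.84, is larger than that of H5-C2, 0.33. On the two breaking bonds, the bond order of N5-H5 at the transition state, 0.58, is smaller than that of C9-N3, 0.74. We can also ask how far each has come: N3-C6 stands at 82% of its change in bond order at the transition state, and C9-N3 stands at 26% of its change in bond order. For the hydrogen, H5-C2 stands at 35% of its change in bond order, and N5-H5 stands at 38% of its change in bond order. Over the ring as a whole, on average the four forming and breaking bonds stand at 45% of their change in bond order, and the calculation gives a synchronicity of 0.73 at the transition state. The charges the calculation puts on the two alkene carbons are a charge of -0.46 e on C2 at the transition state and a charge of -0.13 e on C6.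

Now we need energies, and a word on how we count them: unless something else is named, an energy here is an electronic energy at B3LYP-D3/TZVP in the gas phase, and a barrier is counted from the separate reactants, each as the data set optimised it on its own. The energies are the RGD1 data set's own, at B3LYP-D3/TZVP; the set assigned the saddle point to this reaction with a trained classifier and reports no path followed from it at a DFT level; bond orders and charges are ours, at B3LYP-D3(BJ)/def2-SVP on the data set's geometries. For the climb the calculation gives a barrier of 53.6 kcal/mol in electronic energy at B3LYP-D3/TZVP in the gas phase (above the separate reactants, each as the data set optimised it on its own). Between the two sides it gives a reaction energy of -8.2 kcal/mol in electronic energy at B3LYP-D3/TZVP in the gas phase (between the molecules of the two sides, each as the data set optimised it on its own). For the way back it gives a reverse barrier of 61.8 kcal/mol in electronic energy at B3LYP-D3/TZVP in the gas phase (above the separate products, each as the data set optimised it on its own).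

That leaves the guesses, one by one. On the height: the blind forecast of 38.0 kcal/mol for the barrier in electronic energy at B3LYP-D3/TZVP in the gas phase (above the separate reactants, each as the data set optimised it on its own) came out 15.6 kcal/mol too low. On where the saddle point lies between the two sides: the blind forecast that the transition state would be central holds: the transition state is central. On the forming bond to hydrogen: the blind forecast of 1.45 Å for H5-C2 at the transition state came out 0.17 Å too short. On the breaking one: the forecast of 1.25 Å for N5-H5 came out 0.07 Å too long, which counts as a hit.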